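`Fc1ccccc1[C@@H:3]([CH3:1])[O:7][CH:8]=[O:6]>>Fc1ccccc1[CH:3]=[CH2:1].[O:7]=[CH:8][OH:6]`

`c1coc([C@@H:3]([CH3:1])[O:7][CH:8]=[O:6])c1>>c1coc([CH:3]=[CH2:1])c1.[O:7]=[CH:8][OH:6]`

Each of the two reactions drawn here, read from left to right, is an ester pyrolysis (syn elimination of an acid from a carboxylic or carbonic ester).

The 2-fluorophenyl member and the 2-furyl member share one reacting core: a formate ester of a secondary alcohol. In each, C3 carries the methyl carbon C1 and the ester oxygen O7, and O7 is joined to the formyl carbon C8, which carries the carbonyl oxygen O6. The bond changes are the same in both: H1-O6 forms, H1-C1 breaks and C3-O7 breaks. C1-C3 rises to a double bond, O7-C8 rises to a double bond, and C8-O6 drops to a single bond. At the transition state, the reacting atoms C1, H1, O6, C8, O7 and C3 make a ring of six atoms. The one group that is changed stands directly on C3, an atom that gives up its bond to O7. In the 2-fluorophenyl member, that group is a benzene ring with fluorine on the ring carbon next to the point of attachment. In the 2-furyl member, it is a five-membered furan ring, joined to C3 through the ring carbon next to the ring oxygen. Each reaction gives formic acid, with the former H1 now on O6, and an alkene: a vinyl group on the 2-fluorophenyl ring in one member and on the 2-furyl ring in the other.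

One set of geometries, from B3LYP-D3(BJ)/def2-SVP, serves both kinds of energy, and the harmonic frequencies come from there too; all barriers here come from one level, B3LYP-D3(BJ)/def2-SVP, in the gas phase; a barrier means, for both members, the height above the reactant at its lowest located minimum; a gap is called only where it is larger than 1.0 kcal/mol; a free energy here means 298.15 K and an ideal gas at 1 atm for every molecule. In electronic energy the calculation gives 43.5 kcal/mol for the 2-fluorophenyl member and 39.9 kcal/mol for the 2-furyl member: the 2-furyl member has the lower barrier, by 3.6 kcal/mol. In free energy one finds a barrier of 38.5 kcal/mol for the 2-fluorophenyl member and of 35.0 kcal/mol for the 2-furyl member: the two lie 3.5 kcal/mol apart, and the 2-furyl member has the lower barrier. Between electronic energy and free energy the two barriers move by -5.0 kcal/mol (the 2-fluorophenyl member) and -4.9 kcal/mol (the 2-furyl member); with its sign, as the 2-furyl member's barrier less the 2-fluorophenyl member's, the gap reads -3.6 kcal/mol and then -3.5 kcal/mol: a move of 0.1 kcal/mol. Taking the counted pairs of the class together, 195 pairs of 216 reactions, by size, the median move is 4.7 kcal/mol for a barrier and 0.5 kcal/mol for a gap, and eight gaps of ten move by 1.1 kcal/mol or less; 136 of the pairs have a gap that is called in electronic energy: in free energy the order is kept in 125 of these, turned round in none and too close to call in 11; this pair is one of those counted. When a further pair of the class is taken up, the gap in free energy is usually found within 1.1 kcal/mol of the gap in electronic energy; a single barrier is another matter: its median move, 4.7 kcal/mol, is at least twice the gap's, 0.5 kcal/mol; the 1.1 kcal/mol comes from the spread of the gaps' moves and says nothing of the error of the harmonic treatment. Here the gap moves by 0.1 kcal/mol, which is within the allowance of 1.1 kcal/mol; and the order stands: the lower barrier is the 2-furyl member's in electronic energy and in free energy.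

How often such an estimate holds was counted on some computed cases of the class; for further cases it may hold less often.

Outside that comparison, on the same geometries, the more reliable ωB97M-V/def2-TZVP gives electronic barriers of 49.6 kcal/mol for the 2-fluorophenyl member and 47.2 kcal/mol for the 2-furyl member.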